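Start with the drawing and the groups on its reacting atoms: `CC(=O)[N-:1][N+:7](C)=[CH2:6].O=[N+]([O-])[CH:9]=[CH2:8]>>CC(=O)[N:1]1[N:7](C)[CH2:6][CH2:8][C@H:9]1[N+](=O)[O-]`. As drawn, from left to right, this step is a 1,3-dipolar cycloaddition of an azomethine imine to an alkene.

On the left, the first molecule is `[CH2:6]=[N+:7](C)[N-:1]C(C)=O`, a chain running from N1 through N7 to C6. An acetyl group sits on N1, which carries the formal negative charge. A methyl group sits on N7, which carries the formal positive charge and is joined to the methylene end C6 by a double bond. The second molecule, `[CH2:8]=[CH:9][N+](=O)[O-]`, is the alkene: the nitro group sits on C9, and C8 is the methylene end.

On the right stands one molecule, `CC(=O)[N:1]1[C@H:9]([N+](=O)[O-])[CH2:8][CH2:6][N:7]1C`. It contains a five-membered ring. Two bonds form. The new bond C6-C8 joins the two methylene ends, and the new bond N1-C9 joins the nitrogen with the acetyl group to the carbon with the nitro group. C6-N7 drops to a single bond. C8-C9 drops to a single bond. The formal charges on N1 and N7 are gone, and both nitrogens are drawn neutral. C9 is a stereocentre in the product, drawn as one mirror form, and neither starting molecule has a stereocentre. Every atom on the left is found again on the right.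

A single level serves throughout, B3LYP-D3(BJ)/def2-SVP in the gas phase, for geometries and harmonic frequencies too; the class is one in which two molecules become one; a reaction energy here is the product side's energy less the reactant side's, taken between the separate, relaxed molecules of the two sides; each species counts as an ideal gas at 1 atm, 298.15 K. For this step the calculation gives a reaction energy of -50.7 kcal/mol in electronic energy and of -31.8 kcal/mol in free energy: its correction is +18.9 kcal/mol. By itself the entropy term is +15.3 kcal/mol: of two molecules' translation and rotation only one molecule's is left in the product; the rest of the correction, +3.6 kcal/mol, is zero-point energy and thermal enthalpy. Whatever the class, over 22,021 computed steps in which two molecules become one, the largest with 28 non-hydrogen atoms, the middle one of the corrections is +18.1 kcal/mol; four in five stay between +16.1 kcal/mol and +19.7 kcal/mol; so a step of no known class is estimated by its electronic reaction energy plus 18.1 kcal/mol, with 2.0 kcal/mol as the margin. That count is mostly of cycloadditions, though, and a whole class of any kind can lie outside its margin, often at about 15 kcal/mol. In this class by itself 238 steps are counted: a median correction of +18.7 kcal/mol, with four in five from +17.7 kcal/mol to +19.7 kcal/mol; this step's own correction lies inside that range. For a further step of the class: add 18.7 kcal/mol to its electronic reaction energy to obtain the one in free energy; margin 1.0 kcal/mol (how far that range reaches from its median); neither margin says how accurate a reaction energy is at this level: each measures the spread of the correction. This step by the coarser rule: -32.6 kcal/mol, against -31.8 kcal/mol from the calculation, a gap of 0.8 kcal/mol, inside that rule's margin of 2.0 kcal/mol. Worked with the class's median, -50.7 kcal/mol plus 18.7 kcal/mol comes to -32.0 kcal/mol, 0.2 kcal/mol from the computed -31.8 kcal/mol, inside the class's margin of 1.0 kcal/mol; the nearer estimate is the class's.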